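Which bonds have to be made and broken, named by their atom labels, in `[BH3-:6][NH3+:5].C/[N:9]=[CH:1]/C1OCCO1>>[BH2:6][NH2:5].C[NH:9][CH2:1]C1OCCO1`?

The step drawn here, read from left to right, is a transfer of two hydrogens from an amine borane to an imine.

Two bonds form, H5-N9 and H6-C1, and two break, H5-N5 and B6-H6. H5 passes from N5 to N9, and H6 passes from B6 to C1. C1-N9 drops to a single bond.

What are the two molecules on the left? The amine borane has three hydrogens on B6 and three on N5, with a formal negative charge on B6 and a formal positive charge on N5. H5 is one of the hydrogens on N5, and H6 is one of those on B6. The imine carries a methyl group on N9. C1 carries one hydrogen and a five-membered ring of two oxygens and three carbons, joined through the ring carbon that stands between the two oxygens.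

What stands on the right? In the boron product, B6 and N5 each bear two hydrogens, and neither atom has a formal charge. The other product is an amine: N9 holds the methyl group, the former H5 and C1. C1 is now a methylene carbon, with the former H6 beside its original hydrogen, and it links N9 to the ring.

One set of geometries, optimised at B3LYP-D3(BJ)/def2-SVP, serves both levels; all energies are electronic energies in the gas phase; reaction energies are differences between the separate, relaxed molecules of the two sides. For this step the calculation gives a reaction energy of -32.2 kcal/mol at M06-2X/def2-TZVP and of -30.8 kcal/mol at ωB97M-V/def2-TZVP, a shift of +1.4 kcal/mol. Within the class, over 127 counted steps, the median shift is +1.2 kcal/mol, with eight of ten between +0.8 kcal/mol and +1.6 kcal/mol; among those counted, this step lies inside that span. Given a further step of the class, the class's rule gives that step's reaction energy at ωB97M-V/def2-TZVP as the one at M06-2X/def2-TZVP plus 1.2 kcal/mol, allowing 0.4 kcal/mol (how far that span reaches from its median); it is the shift's spread that the margin measures: how near either level comes to the true value is another matter. For this step the rule yields -32.2 kcal/mol plus 1.2 kcal/mol, that is -31.0 kcal/mol; the value computed at ωB97M-V/def2-TZVP is -30.8 kcal/mol; the two values lie 0.2 kcal/mol apart, inside the margin.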